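Look at the two partners as drawn: `FC(F)(F)/[CH:7]=[CH:3]/[CH:1]=[CH2:5]` and `Fc1cccc(C[CH:9]=[O:4])c1`. The first is a chain of four carbons, C7, C3, C1 and C5, with double bonds at C7-C3 and C1-C5. The trifluoromethyl group sits on C7, and C5 is a bare methylene end. In the second, C9 is the carbonyl carbon, double-bonded to O4, and it carries a hydrogen and a benzyl group with a fluorine on its ring.

What has to happen? C9 and O4 each take a new bond to one end of the chain, and a ring of six atoms closes. You have two ends on each side, and that gives two pairings. In the ortho pairing, C7-C9 forms and C5-O4 forms: `FC(F)(F)/[CH:7]=[CH:3]/[CH:1]=[CH2:5].Fc1cccc(C[CH:9]=[O:4])c1>>Fc1cccc(C[C@H:9]2[C@@H:7](C(F)(F)F)[CH:3]=[CH:1][CH2:5][O:4]2)c1`. In the meta pairing, C5-C9 forms and C7-O4 forms: `FC(F)(F)/[CH:7]=[CH:3]/[CH:1]=[CH2:5].Fc1cccc(C[CH:9]=[O:4])c1>>Fc1cccc(C[C@@H:9]2[CH2:5][CH:1]=[CH:3][C@@H:7](C(F)(F)F)[O:4]2)c1`. Either way, C9-O4 drops to a single bond, C7-C3 and C1-C5 drop to single bonds, and C3-C1 rises to a double bond. Each pairing comes as an endo and an exo path. That gives four paths: endo ortho, exo meta, endo meta and exo ortho.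

What can you reason out before any number? The forecaster reasoned that the meta paths would keep the trifluoromethyl group away from the carbon with the benzyl group. It thought that the oxygen would close well onto a carbon made electrophilic by the trifluoromethyl group, but it was probably mistaken to take C7 for that carbon, as the group tends to make the far end, C5, the more electrophilic one. The forecaster argued that the ortho paths would put these two groups on neighbouring new stereocentres, and that they would interfere in the transition state. It judged that both meta paths would lie below both ortho paths. The forecaster reasoned that an aldehyde would offer nothing to reward an endo arrangement, and that exo should lie lower within each pair. The forecaster expected that the barriers would rise from exo meta through endo meta and exo ortho to endo ortho.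

Energies are given in electronic energy at ωB97M-V/def2-TZVP//B3LYP-D3(BJ)/def2-SVP in the gas phase and a barrier is counted from the separated molecules, unless something else is named. The blind forecast that the barriers would rise in the order the exo meta path, the endo meta path, the exo ortho path and the endo ortho path does not hold: in rising order of the barrier in electronic energy above the separated molecules at ωB97M-V/def2-TZVP//B3LYP-D3(BJ)/def2-SVP in the gas phase: the endo ortho path, 22.7 kcal/mol; the exo ortho path, 24.1 kcal/mol; the endo meta path, 25.2 kcal/mol, and the exo meta path, 25.7 kcal/mol, about the same.

Now follow each path to its transition state, and keep your eye on the two new bonds. Bond orders are Wiberg bond orders in the IAO basis, at B3LYP-D3(BJ)/def2-SVP.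

Begin with the ortho bonds. The optimised structure has 2.08 Å for C7-C9 and 1.99 Å for C5-O4 at the transition state of the endo ortho path. C7-C9 has made 47% of its change in bond order, and C5-O4 has made 39% of its change in bond order.

Now switch to the meta bonds, C5-C9 and C7-O4. Here the saddle point has 2.05 Å for C5-C9 and 2.01 Å for C7-O4 at the transition state of the exo meta path. C5-C9 has made 47% of its change in bond order, and C7-O4 has made 37% of its change in bond order. Its endo counterpart shows 2.01 Å for C5-C9 and 2.04 Å for C7-O4 at the transition state of the endo meta path. C5-C9 has made 50% of its change in bond order, and C7-O4 has made 35% of its change in bond order.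

Back to the ortho bonds, this time with the exo shape: the transition state has 2.15 Å for C7-C9 and 1.97 Å for C5-O4 at the transition state of the exo ortho path. C7-C9 has made 43% of its change in bond order, and C5-O4 has made 40% of its change in bond order. What kind of transition state have you been looking at? The transition state is central in all four paths.

Set the two ortho paths beside each other. The endo ortho path is favoured over the exo ortho path, of the paths computed, and the barrier in electronic energy above the separated molecules at ωB97M-V/def2-TZVP//B3LYP-D3(BJ)/def2-SVP in the gas phase of the exo ortho path lies 1.4 kcal/mol above that of the endo ortho path.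

And the meta paths, measured from that same reference? For the exo shape, the barrier in electronic energy above the separated molecules at ωB97M-V/def2-TZVP//B3LYP-D3(BJ)/def2-SVP in the gas phase of the exo meta path lies 3.0 kcal/mol above that of the endo ortho path. For the endo shape, the barrier in electronic energy above the separated molecules at ωB97M-V/def2-TZVP//B3LYP-D3(BJ)/def2-SVP in the gas phase of the endo meta path lies 2.5 kcal/mol above that of the endo ortho path. Across all four paths, the calculation has a range of 3.0 kcal/mol between the lowest and the highest value of the barrier in electronic energy above the separated molecules at ωB97M-V/def2-TZVP//B3LYP-D3(BJ)/def2-SVP in the gas phase in the series.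

One question remains: how do the four products stand against the starting molecules? In rising order of the reaction energy in electronic energy between the separate, relaxed molecules of the two sides at ωB97M-V/def2-TZVP//B3LYP-D3(BJ)/def2-SVP in the gas phase: the exo ortho path, -29.3 kcal/mol, and the exo meta path, -29.1 kcal/mol, and the endo meta path, -28.9 kcal/mol, about the same; the endo ortho path, -26.7 kcal/mol.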